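`CC(=O)c1ccc([C:4](=[CH2:5])[N-:7][N+:9]#[C:3]C)cc1`

Which bonds have to be made and broken among C3, C4, C5, N7 and N9 in `CC(=O)c1ccc([C:4](=[CH2:5])[N-:7][N+:9]#[C:3]C)cc1>>CC(=O)c1ccc([C:4]2=[N:7][N:9]=[C:3](C)[CH2:5]2)cc1`?

The step drawn here, read from left to right, is a 1,5-electrocyclisation of an N-vinyl nitrile imine.

What is the molecule on the left? It is an open chain of five atoms, with a benzene ring as a substituent. C5 is the terminal carbon of that chain and is doubly bonded to C4. C4 carries the benzene ring, which has an acetyl group para to C4, and C4 is singly bonded to N7. N7 bears a formal negative charge and N9 a formal positive charge. N9 is triply bonded to C3.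

What is the molecule on the right? It is a neutral molecule with no formal charges on any atom. Its new ring has five members, two of which are neighbouring nitrogen atoms and three of which are carbon atoms.

Which bond is new? C3-C5 forms, and it joins the two ends of the chain.

Does any bond break outright? No pair of labelled atoms loses its link in the drawing. The drawn changes are changes of multiplicity: C4-C5 drops to a single bond, and N7-C4 rises to a double bond. C3-N9, triple on the left, is double on the right.

What stands at the two ends of the new bond? C5 carries two hydrogen atoms, and on the right it is the methylene member of the ring, bonded to C3 and C4. C3 carries a methyl group.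

By reaction energy is meant the difference between the reactant and the product, each at its lowest located minimum; the comparison is of electronic energies in the gas phase; only the level of the energy changes: the geometries are those of B3LYP-D3(BJ)/def2-SVP.

At B3LYP/def2-SVP this step's reaction energy is -40.1 kcal/mol; at B3LYP-D3(BJ)/def2-SVP it is -41.2 kcal/mol: the reaction energy shifts by -1.1 kcal/mol.

Within the class, over 133 counted steps, the same change of level shifts the reaction energy by -1.5 kcal/mol in the median, by -2.1 kcal/mol to -0.7 kcal/mol in eight of ten; among those counted, this step lies inside that span.

For a further step of this class, take 1.5 kcal/mol off its reaction energy at B3LYP/def2-SVP to estimate the one at B3LYP-D3(BJ)/def2-SVP, allowing 0.8 kcal/mol, as far as that span reaches from the median; the margin is on the shift between the two levels alone, not on how accurate either level is.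

This step by the rule: -40.1 kcal/mol less 1.5 kcal/mol comes to -41.6 kcal/mol, against -41.2 kcal/mol at B3LYP-D3(BJ)/def2-SVP, a gap of 0.4 kcal/mol, inside the margin. On the same geometries the more reliable ωB97M-V/def2-TZVP gives this step a reaction energy of -51.7 kcal/mol.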